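`C[C:5](=O)[O:8]N[C:3](N)=[CH2:7]`

An amino group and a methylene end sit on C3, and a methyl group and a carbonyl oxygen sit on C5, in the step `C[C:5](=O)[O:8]N[C:3](N)=[CH2:7]>>C[C:5](=O)[CH2:7][C:3]1(N)N[O:8]1`. The bonds that change in this step: a carbon-carbon bond forms, a carbon-oxygen bond forms, a carbon-oxygen bond breaks and a carbon-carbon double bond becomes a single bond; the members of its class, steps that start from one molecule, drawn from a public data set and recomputed here, share this pattern. The sorting looks at the changing bonds and at which of them share an atom, at nothing beyond in the molecule; the members hold up to 10 non-hydrogen atoms.

What links the reacting atoms in the reactant? C3 carries a second nitrogen, which bears one hydrogen and is bonded to O8. O8 is bonded in turn to C5, the carbonyl carbon of an acetyl group. C7 bears two hydrogens and is bonded to no heavy atom apart from C3, through the double bond C3-C7. The reactant is an open chain.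

Which bonds change between these atoms? The acetyl group changes its partner: C5-O8 breaks, and C5-C7 forms as a new bond. O8 finds its new partner in C3, as C3-O8 forms. C3-C7 drops to a single bond.

What shape do these atoms take on the path? At the saddle point, C3, C7, C5 and O8 form a ring of four atoms.

What is new in the product, `C[C:5](=O)[CH2:7][C:3]1(N)N[O:8]1`? A ring of three atoms is new: C3, O8 and the nitrogen between them. C3 now bears four single bonds, to the amino group, the ring nitrogen, O8 and C7. C7 is now a methylene link between C3 and C5, and C5 is a ketone carbon.

Counted from the minimum at the reactant end of the path: electronic energies, gas phase, geometries from B3LYP-D3(BJ)/def2-SVP throughout.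

49.4 kcal/mol at B3LYP-D3(BJ)/def2-SVP, 48.8 kcal/mol at ωB97M-V/def2-TZVP: this step's barrier moves by -0.6 kcal/mol between the two. Over 125 steps of the class, computed alike, that change has a median of +0.1 kcal/mol; its middle eight tenths run from -1.9 kcal/mol to +3.1 kcal/mol: this step lies inside that span. The class's median move is small, +0.1 kcal/mol, so it is the allowance that counts; take the barrier at B3LYP-D3(BJ)/def2-SVP of a next step computed alike and add the median of its class; the barrier at ωB97M-V/def2-TZVP should lie within 3.0 kcal/mol of that: eight of ten or more of the counted steps lay inside. For this step the sum of 49.4 kcal/mol and the median is 49.5 kcal/mol; the barrier at ωB97M-V/def2-TZVP is 48.8 kcal/mol, 0.7 kcal/mol away, within the allowance; without the median the distance is 0.6 kcal/mol; on this step the median added makes the miss larger, not smaller. The 125 steps counted include this step.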